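You asked: how high is the barrier of this step, when one saddle point seems to carry several numbers?

Begin with the groups on the reacting atoms in `FC(F)(F)/[CH:1]=[CH:6]/[CH:4]=[CH2:9].O=C1OCC[C:8]1=[CH2:5]>>O=C1OCC[C@@:8]12[CH2:9][CH:4]=[CH:6][C@@H:1](C(F)(F)F)[CH2:5]2`. C1 carries the trifluoromethyl group and stands at one end of the diene chain C1, C6, C4, C9, whose other end, C9, is a bare methylene carbon. In the second molecule, C8 sits in the lactone ring next to the carbonyl carbon, and its double bond runs out of the ring to the methylene carbon C5.

The step drawn here, read from left to right, is a Diels-Alder reaction.

C9-C8 and C1-C5 are the two new bonds, and they close a six-membered ring that shares C8 with the lactone ring. C4-C6 rises to a double bond, while C9-C4, C6-C1 and C8-C5 each drop to a single bond.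

Before any number, let us hear what a forecaster made of these structures. The forecaster reasoned that the lactone carbonyl would make the exocyclic double bond a good acceptor. It thought the trifluoromethyl group would also lower the electron density of the diene and leave a weaker donor. It expected a small extra cost for rotating the diene into the shape the reaction needs. From this it expected a barrier above that of a well-matched pair. For the overall energy, the forecaster reasoned that converting two pi bonds into two sigma bonds should be strongly downhill. It thought the lost conjugation of the exocyclic alkene and the new spiro quaternary centre should take back part of that gain. The forecaster concluded that the step should still be clearly exothermic.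

Now to the calculation. Unless something else is named, barriers are counted from the separated molecules and given in electronic energy, in the gas phase, at ωB97M-V/def2-TZVP//B3LYP-D3(BJ)/def2-SVP. On this footing, the calculation finds a barrier of 18.3 kcal/mol above the separated molecules, in electronic energy at ωB97M-V/def2-TZVP//B3LYP-D3(BJ)/def2-SVP in the gas phase.

The blind forecast of 24.0 kcal/mol for the barrier in electronic energy above the separated molecules at ωB97M-V/def2-TZVP//B3LYP-D3(BJ)/def2-SVP in the gas phase lies 5.7 kcal/mol over the calculated value.

That is our starting point, so let us walk patiently through the other kinds of energy for the same saddle point. Zero-point energy is the vibrational energy that a molecule keeps even at absolute zero. With it included, the climb comes out as a barrier of 20.0 kcal/mol above the separated molecules, in electronic energy with zero-point energy at ωB97M-V/def2-TZVP//B3LYP-D3(BJ)/def2-SVP in the gas phase. Enthalpy comes next, with a barrier of 19.2 kcal/mol above the separated molecules, in enthalpy at ωB97M-V/def2-TZVP//B3LYP-D3(BJ)/def2-SVP in the gas phase. Free energy then brings a barrier of 33.8 kcal/mol above the separated molecules, in free energy (harmonic, 1 atm) at ωB97M-V/def2-TZVP//B3LYP-D3(BJ)/def2-SVP in the gas phase. A separate treatment of the low modes gives a barrier of 34.4 kcal/mol above the separated molecules, in free energy (low modes after Grimme, 1 atm) at ωB97M-V/def2-TZVP//B3LYP-D3(BJ)/def2-SVP in the gas phase. Changing the standard state as well leads to a barrier of 32.5 kcal/mol above the separated molecules, in free energy (low modes after Grimme, 1 M) at ωB97M-V/def2-TZVP//B3LYP-D3(BJ)/def2-SVP in the gas phase. The harmonic counterpart on that standard state is a barrier of 31.9 kcal/mol above the separated molecules, in free energy (harmonic, 1 M) at ωB97M-V/def2-TZVP//B3LYP-D3(BJ)/def2-SVP in the gas phase.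

Finally, let us see where the step leads. The path closes with a reaction energy of -40.1 kcal/mol between the minima at the two ends of the path, in electronic energy at ωB97M-V/def2-TZVP//B3LYP-D3(BJ)/def2-SVP in the gas phase. Beside it stands a reaction energy of -36.1 kcal/mol between the minima at the two ends of the path, in electronic energy at B3LYP-D3(BJ)/def2-SVP in the gas phase. The two sides give a reaction energy of -49.1 kcal/mol between the separate, relaxed molecules of the two sides, in electronic energy at ωB97M-V/def2-TZVP//B3LYP-D3(BJ)/def2-SVP in the gas phase.

The blind forecast of -34.0 kcal/mol for the reaction energy in electronic energy between the separate, relaxed molecules of the two sides at ωB97M-V/def2-TZVP//B3LYP-D3(BJ)/def2-SVP in the gas phase lies 15.1 kcal/mol over the calculated value.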